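`COc1ccc(/[N:4]=[CH:5]/[CH:3]=[C:1](C)[CH3:8])cc1>>COc1ccc([NH:4]/[CH:5]=[CH:3]\[C:1](C)=[CH2:8])cc1`

`C[C:1]([CH3:8])=[CH:3]/[CH:5]=[N:4]/c1cccc(Cl)c1>>C[C:1](=[CH2:8])/[CH:3]=[CH:5]\[NH:4]c1cccc(Cl)c1`

Taken from left to right as drawn, the one reaction is a [1,5] sigmatropic shift of hydrogen from a methyl group, cis to the imine carbon and facing the lone pair of nitrogen, to the nitrogen of a 1-azadiene, giving a dienamine and so is the other.

One group differs between the two reactions: the 4-methoxyphenyl member has a 4-methoxyphenyl ring on N4 where the 3-chlorophenyl member has a 3-chlorophenyl ring. The left-hand side of each is an imine, with N4 as its nitrogen and C5 as its carbon. C5 is joined to C3 of an alkene whose other carbon, C1, bears two methyl groups, and C8 with its hydrogen H8 is one of these. The right-hand side of each is a dienamine, a secondary amine at N4 with a terminal methylene at C8. The same bonds change in both reactions. H8-N4 forms and H8-C8 breaks. C8-C1 rises to a double bond, as does C3-C5. C1-C3 drops to a single bond, as does C5-N4. The ring stands directly on N4, one of the atoms whose bonds change, on both sides of each reaction: on the imine nitrogen at the left, on the amine nitrogen at the right. The methoxy group and the chlorine lie outside that set of atoms, on the ring itself: the methoxy group para to the ring carbon bound to N4, the chlorine meta to it.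

For both members the reaction energy is taken between the reactant and the product, each at its lowest located minimum, right-hand side less left-hand side; two reaction energies within 1.0 kcal/mol of each other are too close to call; otherwise the more negative one is named as the lower; only the level changes; the reaction energies stay electronic and in the gas phase; reactants and products keep the structures optimised at B3LYP-D3(BJ)/def2-SVP, at whichever level their energy is computed.

At B3LYP-D3(BJ)/def2-SVP, 2.7 kcal/mol is computed as the reaction energy of the 4-methoxyphenyl member, 1.5 kcal/mol as that of the 3-chlorophenyl member, so that the 3-chlorophenyl member lies 1.2 kcal/mol lower.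

At B3LYP-D3(BJ)/def2-TZVP the reaction energy of the 4-methoxyphenyl member is 2.8 kcal/mol and that of the 3-chlorophenyl member 1.9 kcal/mol; neither is named as the lower, since 0.9 kcal/mol is too close to call.

The difference, the 3-chlorophenyl member's reaction energy less the 4-methoxyphenyl member's, is what a formal exchange would cost or give: the 3-chlorophenyl member's reaction forwards together with the 4-methoxyphenyl member's backwards.

On going from B3LYP-D3(BJ)/def2-SVP to B3LYP-D3(BJ)/def2-TZVP the reaction energy of the 4-methoxyphenyl member shifts by +0.1 kcal/mol, the one of the 3-chlorophenyl member by +0.4 kcal/mol; that takes the difference from -1.2 kcal/mol to -0.9 kcal/mol: a change of 0.3 kcal/mol.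

Within the class (57 counted pairs from 46 reactions), the median shift of a reaction energy is 0.3 kcal/mol in size, the median change of a difference 0.2 kcal/mol; eight in ten differences change by 0.8 kcal/mol or less; a lower member can be named at B3LYP-D3(BJ)/def2-SVP in 50 pairs: at B3LYP-D3(BJ)/def2-TZVP the same member is lower in 46, the other in none, and the call is too close in 4; this pair was itself counted.

Looking ahead to the next pair of this class, the difference at B3LYP-D3(BJ)/def2-SVP serves as the estimate at B3LYP-D3(BJ)/def2-TZVP, to within 0.8 kcal/mol eight times out of ten; of the 50 ranked pairs the ranking survives in 46; for a single reaction energy the median shift is 0.3 kcal/mol, above the difference's 0.2 kcal/mol yet under two times that; whether either level is right in itself, these counts do not say.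

Carried over unchanged, this pair's difference would be off by 0.3 kcal/mol, within the 0.8 kcal/mol allowed; and a ranking is possible at B3LYP-D3(BJ)/def2-SVP (the 3-chlorophenyl member lower) but not at B3LYP-D3(BJ)/def2-TZVP.

How often such an estimate holds was counted on some computed cases of the class; for further cases it may hold less often.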